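The azide `C[Si](C)(C)[N:8]=[N+:3]=[N-:2]` carries a trimethylsilyl group on its end nitrogen N8, and the alkyne `CS[C:6]#[CH:5]` carries a methylthio group on C6 and a hydrogen on C5. The right-hand side of the step is `CS[c:6]1[n:2][n:3][n:8]([Si](C)(C)C)[cH:5]1`. As drawn, from left to right, this step is a 1,3-dipolar cycloaddition of an azide to an alkyne. The azide is a chain of three nitrogen atoms: N8 is drawn with a double bond to N3, and N3 with a double bond to N2; N3 has a formal positive charge and N2 a formal negative charge. The alkyne has its triple bond between C5 and C6, with the sulfur of the methylthio group on C6. Neither molecule has a ring. The product is a single molecule that holds every atom of both reactants, and it has a five-membered ring of three nitrogen atoms and two carbon atoms. Two bonds form: N8-C5 joins the silylated nitrogen to the carbon with the hydrogen, and N2-C6 joins the other end nitrogen to the carbon with the methylthio group. The ring runs N8, N3, N2, C6, C5 and closes at N8. N8 has three neighbours in the product: N3, C5 and the silicon of the trimethylsilyl group. Gone on the product side are the triple bond between C5 and C6 and both formal charges. Electronic energies in the gas phase are used throughout; by reaction energy is meant the difference between the separate, relaxed molecules of the two sides; both levels are run on one set of geometries, from B3LYP-D3(BJ)/def2-SVP. This step's reaction energy reads -60.7 kcal/mol at B3LYP/def2-SVP and -67.2 kcal/mol at B3LYP-D3(BJ)/def2-SVP: the reaction energy shifts by -6.5 kcal/mol. For this class (427 counted steps), the shift has its median at -6.7 kcal/mol; -8.2 kcal/mol to -5.3 kcal/mol holds eight of ten; among those counted, this step lies inside that span. On a further step of the class, take 6.7 kcal/mol off the value at B3LYP/def2-SVP, and the result estimates its reaction energy at B3LYP-D3(BJ)/def2-SVP, give or take 1.5 kcal/mol, as far as that span reaches from the median; it is the shift's spread that the margin measures: how near either level comes to the true value is another matter. Worked on this step, -60.7 kcal/mol less 6.7 kcal/mol makes -67.4 kcal/mol; at B3LYP-D3(BJ)/def2-SVP the calculation gives -67.2 kcal/mol; the difference, 0.2 kcal/mol, is inside the margin.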